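`O=[C:2]1[O:5][CH2:3][C@@H:9]1c1ccoc1`

The bonds that have to break are C9-C3 and O5-C2, in the reaction `O=[C:2]1[O:5][CH2:3][C@@H:9]1c1ccoc1>>O=[C:2]=[CH:9]c1ccoc1.[O:5]=[CH2:3]`. As drawn, from left to right, this step is a [2+2] cycloreversion of a beta-lactone to a ketene and a carbonyl compound. The reactant `O=[C:2]1[O:5][CH2:3][C@@H:9]1c1ccoc1` is a four-membered ring of three carbons and one oxygen, with a furan ring as its single substituent. The ring atoms run C2, O5, C3, C9: C2 is the carbonyl carbon and carries the exocyclic oxygen, O5 is the ring oxygen, C3 is a methylene carbon, and C9 carries one hydrogen and the furan ring, joined through a furan carbon that has no bond to the furan oxygen. C9 is also the one stereocentre as drawn. On the product side stand two separate molecules: the ketene `O=[C:2]=[CH:9]c1ccoc1`, which holds C2 and C9, and formaldehyde `[CH2:3]=[O:5]`, which holds C3 and O5. No new pair of atoms is joined: C9-C2 rises to a double bond, and C3-O5 rises to a double bond. C2 is the central carbon of the ketene, with two double bonds and no hydrogen, and C9 is its terminal carbon, bearing the hydrogen and the furan ring. The ketene has no stereocentre as drawn. All energies are electronic energies in the gas phase; reaction energies are differences between the separate, relaxed molecules of the two sides; only the level of the energy changes: the geometries are those of B3LYP-D3(BJ)/def2-SVP. This step's reaction energy is 34.5 kcal/mol at B3LYP-D3(BJ)/def2-SVP and 36.4 kcal/mol at ωB97M-V/def2-TZVP; the shift is +1.9 kcal/mol. Within the class, over 167 counted steps, the same change of level shifts the reaction energy by +1.3 kcal/mol in the median, by 0.0 kcal/mol to +1.8 kcal/mol in eight of ten; among those counted, this step lies over that span. As to a further step of the class, the class's rule gives its reaction energy at ωB97M-V/def2-TZVP as the one at B3LYP-D3(BJ)/def2-SVP plus 1.3 kcal/mol, with a margin of 1.3 kcal/mol, that span's farthest reach from its median; such a margin covers the move from one level to the other and says nothing of the error left at the second. On this step: 34.5 kcal/mol plus 1.3 kcal/mol gives 35.8 kcal/mol, where ωB97M-V/def2-TZVP gives 36.4 kcal/mol, a gap of 0.6 kcal/mol, inside the margin; since the margin is the span's longer side, a step beyond the end nearer the median can still lie inside it.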